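`CN(C)C(=O)C[C:9](=[O:5])[CH2:3][SiH3:8]`

A silyl group sits on C3, a methylene carbon next to the ketone carbon C9. C9 carries the carbonyl oxygen O5, and on its other side a second methylene leads to the dimethylamide group. That amide end is drawn alike on both sides of the arrow. The step as drawn is `CN(C)C(=O)C[C:9](=[O:5])[CH2:3][SiH3:8]>>CN(C)C(=O)C[C:9]([O:5][SiH3:8])=[CH2:3]`. As drawn, from left to right, this step is a 1,3-shift of a silyl group from carbon to oxygen. Read across the arrow, Si8 leaves C3 and ends up on O5: the bond Si8-O5 forms and Si8-C3 breaks. In the same step C3-C9 rises to a double bond and C9-O5 drops to a single bond, so C3 ends as the methylene end of a carbon-carbon double bond.

From the structures one would expect the whole event to run as one continuous motion with no intermediate. The forecaster pictured the O5 lone pair engaging Si8 first, with silicon expanding its coordination. Only then should Si8-C3 lengthen and release C3. The forecaster concluded that the forming bond would run ahead of the breaking one within that single motion. The forecaster judged that the strong silicon-oxygen bond should pull the transition state toward the reactant side, but that the awkward swing of the silyl group should hold it near the middle. The forecaster guessed a figure for the barrier from that same swing and from the plain silyl group.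

Now for the path itself. For what comes next, the level is B3LYP-D3(BJ)/def2-SVP in the gas phase and the energies are given in electronic energy, unless something else is named; a barrier is counted from the minimum at the reactant end of the path. The bond orders are of Wiberg's kind, in the IAO basis.

The bonds to watch are the two at Si8: 50% into the stretch of the path in which the bonds change, the electronic energy at B3LYP-D3(BJ)/def2-SVP in the gas phase stands at 32.7 kcal/mol above the minimum at the reactant end of the path; Si8-O5 is 1.98 Å long (bond order 0.37), Si8-C3 is 2.19 Å long (0.52).

Where does the transition state lie? The transition state comes at 56% of the stretch of the path in which the bonds change. The blind forecast that the transition state would be central holds: the two forming and breaking bonds have made 55% of their change in bond order at the transition state, on average: by that measure (under 40% early, over 60% late) it is central; where it lies on the way, in per cent of the stretch, is another measure.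

How high is the climb to that point? The calculation gives a barrier in electronic energy above the minimum at the reactant end of the path at ωB97M-V/def2-TZVP//B3LYP-D3(BJ)/def2-SVP in the gas phase that comes to 30.3 kcal/mol. Next to it stands a barrier in electronic energy above the minimum at the reactant end of the path at B3LYP-D3(BJ)/def2-SVP in the gas phase that comes to 33.7 kcal/mol. The blind forecast of 30.0 kcal/mol for the barrier in electronic energy above the minimum at the reactant end of the path at B3LYP-D3(BJ)/def2-SVP in the gas phase was 3.7 kcal/mol too low.

Do the two bonds at silicon change together or one after the other? Si8-O5 reaches half of its change at 53% of the stretch of the path in which the bonds change, and Si8-C3 reaches half of its change at 54% of that stretch. Concerning the sequence, the blind forecast that Si8-O5 would change before Si8-C3 along the path stays open: the calculation does not settle it. As for the course of the whole path, the forecast that the path would run in one stage holds: along the path the bonds change in one stage.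

Back at Si8 and its two bonds, 97% into the stretch of the path in which the bonds change, the electronic energy at B3LYP-D3(BJ)/def2-SVP in the gas phase stands at 13.0 kcal/mol above the minimum at the reactant end of the path; Si8-O5 is 1.74 Å long (bond order 0.73), Si8-C3 is 2.64 Å long (0.05). The point at 97% of that stretch is not the path's end: its energy stands 15.1 kcal/mol above the minimum at the product end of the path. The step comes out at a reaction energy of -2.1 kcal/mol in electronic energy between the minima at the two ends of the path at B3LYP-D3(BJ)/def2-SVP in the gas phase.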